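Question: for the step `C=CC[N:8]=[N+:5]=[N-:2].CO/[CH:9]=[CH:7]/C>>C=CC[N:8]1[N:5]=[N:2][C@H:9](OC)[C@H:7]1C`, what does each level of theory do to the barrier when all of them are applied to the same optimised structures?

Two bonds have to be made, N8-C7 and N2-C9, and the drawing shows no bond lost outright. N8, the azide nitrogen that carries the allyl chain, joins C7, the alkene carbon with the methyl group. N2, the terminal azide nitrogen, joins C9, the alkene carbon with the methoxy group. N8-N5 drops to a single bond, and C7-C9 drops to a single bond. The step drawn here, read from left to right, is a 1,3-dipolar cycloaddition of an azide to an alkene. At the saddle point the reacting atoms N8, N5, N2, C9 and C7 form a ring of five atoms.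

The saddle point and the minima on both sides were optimised at B3LYP-D3(BJ)/def2-SVP, and every other level is a single point on those geometries. Unless the sentence names something else, read every energy as electronic energy at B3LYP-D3(BJ)/def2-SVP in the gas phase and every barrier as measured from the separated molecules. Two questions stay open. What does a move away from the geometry's own level do to the barrier, and how high is the barrier at each level?

Take the basis set alone to begin with. In the calculation, with B3LYP-D3(BJ)/def2-SVP as the reference, B3LYP-D3(BJ)/6-31G(d)//B3LYP-D3(BJ)/def2-SVP moves the barrier, counted from the separated molecules, by no more than 0.6 kcal/mol, in electronic energy in the gas phase: the two values count as about the same. Now a second functional enters, on the original basis set: with B3LYP-D3(BJ)/def2-SVP as the reference, PBE0-D3(BJ)/def2-SVP//B3LYP-D3(BJ)/def2-SVP moves the barrier, counted from the separated molecules, by no more than 0.3 kcal/mol, in electronic energy in the gas phase: the two values count as about the same. That second functional then receives a new basis set, and with B3LYP-D3(BJ)/def2-SVP as the reference, PBE0-D3(BJ)/def2-TZVP//B3LYP-D3(BJ)/def2-SVP gives a barrier, counted from the separated molecules, that is 4.6 kcal/mol higher, in electronic energy in the gas phase. Two levels remain, each with a functional and a basis set of its own. For the first of them, with B3LYP-D3(BJ)/def2-SVP as the reference, M06-2X/6-311+G(d,p)//B3LYP-D3(BJ)/def2-SVP gives a barrier, counted from the separated molecules, that is 6.3 kcal/mol higher, in electronic energy in the gas phase. For the other, with B3LYP-D3(BJ)/def2-SVP as the reference, ωB97X-D/def2-TZVP//B3LYP-D3(BJ)/def2-SVP gives a barrier, counted from the separated molecules, that is 9.6 kcal/mol higher, in electronic energy in the gas phase.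

How high is the barrier itself, level by level, in that same order? The geometry's own level gives a 14.8 kcal/mol barrier at B3LYP-D3(BJ)/def2-SVP in the gas phase, in electronic energy, above the separated molecules. The change of basis set brings a 14.2 kcal/mol barrier at B3LYP-D3(BJ)/6-31G(d)//B3LYP-D3(BJ)/def2-SVP in the gas phase, in electronic energy, above the separated molecules. The second functional stands at a 15.1 kcal/mol barrier at PBE0-D3(BJ)/def2-SVP//B3LYP-D3(BJ)/def2-SVP in the gas phase, in electronic energy, above the separated molecules. Its new basis set brings a 19.4 kcal/mol barrier at PBE0-D3(BJ)/def2-TZVP//B3LYP-D3(BJ)/def2-SVP in the gas phase, in electronic energy, above the separated molecules. Next comes a 21.1 kcal/mol barrier at M06-2X/6-311+G(d,p)//B3LYP-D3(BJ)/def2-SVP in the gas phase, in electronic energy, above the separated molecules. The list of barriers closes with a 24.4 kcal/mol barrier at ωB97X-D/def2-TZVP//B3LYP-D3(BJ)/def2-SVP in the gas phase, in electronic energy, above the separated molecules.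

Now the reaction energies, in the same order of levels. The calculation gives a -29.2 kcal/mol reaction energy at B3LYP-D3(BJ)/def2-SVP in the gas phase, in electronic energy, between the separate, relaxed molecules of the two sides. The change of basis set brings a -30.2 kcal/mol reaction energy at B3LYP-D3(BJ)/6-31G(d)//B3LYP-D3(BJ)/def2-SVP in the gas phase, in electronic energy, between the separate, relaxed molecules of the two sides. The second functional stands at a -36.6 kcal/mol reaction energy at PBE0-D3(BJ)/def2-SVP//B3LYP-D3(BJ)/def2-SVP in the gas phase, in electronic energy, between the separate, relaxed molecules of the two sides. Its new basis set brings a -30.6 kcal/mol reaction energy at PBE0-D3(BJ)/def2-TZVP//B3LYP-D3(BJ)/def2-SVP in the gas phase, in electronic energy, between the separate, relaxed molecules of the two sides. Next comes a -32.3 kcal/mol reaction energy at M06-2X/6-311+G(d,p)//B3LYP-D3(BJ)/def2-SVP in the gas phase, in electronic energy, between the separate, relaxed molecules of the two sides. The list closes with a -28.6 kcal/mol reaction energy at ωB97X-D/def2-TZVP//B3LYP-D3(BJ)/def2-SVP in the gas phase, in electronic energy, between the separate, relaxed molecules of the two sides.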